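Two new bonds have to be made between `[N-:1]=[N+:8]=[N:9]c1cccc(F)c1` and `C[C:4]#[C:5]Br`: one from N9, the nitrogen that carries the fluorophenyl ring, and one from N1, the terminal nitrogen of the azide. Each of these two nitrogens has to bind one carbon of the triple bond C4-C5, where C4 carries the methyl group and C5 carries the bromine. Neither path breaks a bond outright: the three nitrogens stay joined as a chain, C4 and C5 stay joined to each other, and all five atoms end up in the five-membered ring of the product.

The fork lies in the pairing of these atoms. In one path, `Fc1cccc([N:9]=[N+:8]=[N-:1])c1.C[C:4]#[C:5]Br>>C[c:4]1[n:1][n:8][n:9](-c2cccc(F)c2)[c:5]1Br`, N9-C5 and N1-C4 form, and the product is `Cc1nnn(-c2cccc(F)c2)c1Br`, with the bromo-bearing carbon at the substituted nitrogen. In the other, `Fc1cccc([N:9]=[N+:8]=[N-:1])c1.C[C:4]#[C:5]Br>>C[c:4]1[n:9](-c2cccc(F)c2)[n:8][n:1][c:5]1Br`, N9-C4 and N1-C5 form, and the product is `Cc1c(Br)nnn1-c1cccc(F)c1`, with the bromo-bearing carbon at the terminal nitrogen.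

Three things are open. How far has each new bond come at each transition state? How high is each barrier? What, if anything, sets the two transition states apart?

For the bond orders and charges that describe these structures, the charges are IAO charges and the bond orders are of Wiberg's kind, in the IAO basis, at B3LYP-D3(BJ)/def2-SVP. Take the pairing of N9 with C5 and of N1 with C4. Here, N9-C5 has covered 20% of the way to its product bond order at the transition state of the bromo-bearing carbon at substituted nitrogen path, and N1-C4 has covered 22% of the way to its product bond order. Has one of the two new bonds come further than its partner? At the transition state of the bromo-bearing carbon at substituted nitrogen path, N1-C4 and N9-C5 are about equally far along.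

The other pairing joins N9 to C4 and N1 to C5. The calculation finds that N9-C4 has covered 19% of the way to its product bond order at the transition state of the bromo-bearing carbon at terminal nitrogen path, and N1-C5 has covered 23% of the way to its product bond order. Does one bond stand in front here? N1-C5 and N9-C4 are about equally far along at the transition state of the bromo-bearing carbon at terminal nitrogen path. And where do these saddle points stand on their paths as a whole? The transition state is early in both paths.

Now the second question, the height of each barrier. For all energies from here on, barriers are counted from the separated molecules; unless something else is named they are given in electronic energy, in the gas phase, at ωB97M-V/def2-TZVP//B3LYP-D3(BJ)/def2-SVP. In the calculation, the barrier in electronic energy above the separated molecules at ωB97M-V/def2-TZVP//B3LYP-D3(BJ)/def2-SVP in the gas phase on the bromo-bearing carbon at terminal nitrogen path, 21.6 kcal/mol, and that on the bromo-bearing carbon at substituted nitrogen path, 21.5 kcal/mol, are about the same. Put as a single gap, the barrier in electronic energy above the separated molecules at ωB97M-V/def2-TZVP//B3LYP-D3(BJ)/def2-SVP in the gas phase of the bromo-bearing carbon at substituted nitrogen path and that of the bromo-bearing carbon at terminal nitrogen path lie 0.1 kcal/mol apart, which counts as about the same. As for a verdict, the bromo-bearing carbon at substituted nitrogen path and the bromo-bearing carbon at terminal nitrogen path lie too close to name a winner.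

The third question turns to the charges on the reacting atoms. For N9, the nitrogen that carries the ring in both structures, the charge on N9 at the transition state of the bromo-bearing carbon at terminal nitrogen path, -0.19 e, and that at the transition state of the bromo-bearing carbon at substituted nitrogen path, -0.18 e, are about the same. Turning to the two carbons and the terminal nitrogen, the optimised structure has -0.19 e on C5 at the transition state of the bromo-bearing carbon at substituted nitrogen path beside -0.03 e on C4, with -0.14 e on N1. Across the fork, the computed structure has -0.20 e on C5 at the transition state of the bromo-bearing carbon at terminal nitrogen path beside 0.00 e on C4, with -0.12 e on N1.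

The two products differ in which ring carbon holds the bromine and which holds the methyl group. With both products in hand, the reaction energy in electronic energy between the separate, relaxed molecules of the two sides at ωB97M-V/def2-TZVP//B3LYP-D3(BJ)/def2-SVP in the gas phase on the bromo-bearing carbon at substituted nitrogen path, -71.7 kcal/mol, is higher than that on the bromo-bearing carbon at terminal nitrogen path, -73.8 kcal/mol. One question remains: how do the two barriers look at the level of the geometries? The barrier in electronic energy above the separated molecules at B3LYP-D3(BJ)/def2-SVP in the gas phase on the bromo-bearing carbon at terminal nitrogen path, 16.2 kcal/mol, and that on the bromo-bearing carbon at substituted nitrogen path, 15.6 kcal/mol, are about the same.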